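`Oc1ccc(/[C:2]([CH:11]=[CH2:5])=[CH:1]/[CH:3]=[CH:7]\[CH3:4])cc1>>Oc1ccc([C:2](=[CH:11]/[CH3:5])/[CH:1]=[CH:3]\[CH:7]=[CH2:4])cc1`

`CCOC(=O)/[C:2]([CH:11]=[CH2:5])=[CH:1]/[CH:3]=[CH:7]\[CH3:4]>>CCOC(=O)[C:2](=[CH:11]/[CH3:5])/[CH:1]=[CH:3]\[CH:7]=[CH2:4]`

As drawn, from left to right, either reaction is a [1,7]-sigmatropic hydrogen shift.

The 4-hydroxyphenyl member and the ethoxycarbonyl member share one open chain of seven carbon atoms, running C5, C11, C2, C1, C3, C7, C4, in which the double bonds C11-C5, C1-C2 and C7-C3 alternate with single bonds. C4 is a methyl carbon at one end of this triene, and C5 is a methylene carbon at the other. In both reactions the H4-C5 bond forms and the H4-C4 bond breaks. C11-C5, C1-C2 and C7-C3 drop to single bonds; C2-C11, C3-C1 and C4-C7 rise to double bonds. The one group that is changed sits on C2. In the 4-hydroxyphenyl member it is a benzene ring with a hydroxyl group para to its bond to C2; in the ethoxycarbonyl member it is an ethyl ester joined to C2 through its carbonyl carbon. C2 takes part in no bond to H4; it lies two bonds from C5 and four bonds from C4. Each product is an isomer of its reactant and again a triene on the same seven carbon atoms, now with the methyl carbon at C5 and the methylene carbon at C4.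

Both levels are asked on one set of geometries, optimised at B3LYP-D3(BJ)/def2-SVP; gaps of 1.0 kcal/mol or less are left uncalled; electronic energy and the gas phase hold for every barrier here; either member's barrier starts from the reactant at its lowest located minimum. The 4-hydroxyphenyl member's barrier stands at 21.8 kcal/mol and the ethoxycarbonyl member's at 20.7 kcal/mol at B3LYP-D3(BJ)/def2-SVP; between the two lies a gap of 1.1 kcal/mol, the ethoxycarbonyl member being the lower. The barriers at ωB97M-V/def2-TZVP are 27.8 kcal/mol for the 4-hydroxyphenyl member and 25.8 kcal/mol for the ethoxycarbonyl member; the ethoxycarbonyl member's is the lower by 2.0 kcal/mol. The 4-hydroxyphenyl member's barrier moves by +6.0 kcal/mol from B3LYP-D3(BJ)/def2-SVP to ωB97M-V/def2-TZVP, the ethoxycarbonyl member's by +5.1 kcal/mol; the ethoxycarbonyl member's barrier less the 4-hydroxyphenyl member's makes a gap of -1.1 kcal/mol before the change and of -2.0 kcal/mol after, a move of 0.9 kcal/mol. With 164 pairs of 66 reactions of this class counted, by size, the median move is 6.2 kcal/mol for a barrier and 0.5 kcal/mol for a gap, and eight gaps of ten move by 0.8 kcal/mol or less; where the gap is called at B3LYP-D3(BJ)/def2-SVP, in 102 pairs, the order holds at ωB97M-V/def2-TZVP in 79, turns in none and is too close to call in 23; this pair is one of those counted. Where a further pair of the class comes in, the estimate of the gap at ωB97M-V/def2-TZVP is the gap at B3LYP-D3(BJ)/def2-SVP, to within 0.8 kcal/mol in eight cases of ten; the barriers themselves move at least twice as far: 6.2 kcal/mol in the median against 0.5 kcal/mol; none of these numbers says how accurate either level is. For this pair the gap's move is 0.9 kcal/mol: beyond the 0.8 kcal/mol of eight in ten; and the order stands: the lower barrier is the ethoxycarbonyl member's at B3LYP-D3(BJ)/def2-SVP and at ωB97M-V/def2-TZVP.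

How often such an estimate holds was counted on some computed cases of the class; for further cases it may hold less often.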